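All four paths start from the same two molecules, `C/[CH:5]=[N+:2](/C)[O-:4]` and `C/[N:9]=[CH:7]/CC(F)(F)F`. The dipole has N2 as its middle atom, with a formal plus charge on N2 and a formal minus charge on O4. C5 is double-bonded to N2 and carries a methyl group. N2 carries a methyl group as well. In the partner imine, C7 and N9 share a double bond. N9 carries a methyl group, and C7 carries a methylene group that ends in a trifluoromethyl group.

Each path joins the two ends of the dipole, C5 and O4, to the two atoms of the imine double bond. Two bonds form on every path. C5-N2 drops to a single bond, and so does the imine bond between C7 and N9. Each drawn product holds a ring of five atoms.

The fork lies in which end meets which atom. One way round, C5 bonds to N9 and O4 bonds to C7. This is path 2, drawn as `C/[CH:5]=[N+:2](/C)[O-:4].C/[N:9]=[CH:7]/CC(F)(F)F>>C[C@H:5]1[N:2](C)[O:4][C@H:7](CC(F)(F)F)[N:9]1C`, with the product `C[C@H:5]1[N:2](C)[O:4][C@H:7](CC(F)(F)F)[N:9]1C`. Path 1 makes the same two bonds and leads to `C[C@H:5]1[N:2](C)[O:4][C@@H:7](CC(F)(F)F)[N:9]1C`, the same ring drawn with the opposite configuration at C7. By the shape of the transition state, path 2 is exo and path 1 is endo.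

The other way round, C5 bonds to C7 and O4 bonds to N9. Path 4 leads to `C[C@H:5]1[C@H:7](CC(F)(F)F)[N:9](C)[O:4][N:2]1C` and path 3 leads to `C[C@H:5]1[C@@H:7](CC(F)(F)F)[N:9](C)[O:4][N:2]1C`, again one ring drawn with the opposite configuration at C7.

For path 3 and for path 4 alike: this way round is one of two ways in which these two partners could add; calculation alone does not settle which way such partners take in an experiment.

Path 4 is exo and path 3 is endo. Two questions now stand open. How high is the barrier on each path? And how do the two sides of each reaction compare in energy?

The transition states come next. By bond order is meant the Wiberg bond order in the IAO basis, at B3LYP-D3(BJ)/def2-SVP. Path 2 is the place to begin, with its reacting atoms in a ring of five atoms. C5-N9 has covered 39% of the way to its product bond order at the transition state of path 2, and O4-C7 has covered 48% of the way to its product bond order. On average the two forming bonds stand at 44% of their change in bond order.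

Path 4 gives C5 and O4 their other partners. C5-C7 has covered 57% of the way to its product bond order at the transition state of path 4, and O4-N9 has covered 39% of the way to its product bond order. On average the two forming bonds stand at 48% of their change in bond order.

Path 3 makes the same two bonds as path 4, by the endo shape. C5-C7 has covered 58% of the way to its product bond order at the transition state of path 3, and O4-N9 has covered 36% of the way to its product bond order. On average the two forming bonds stand at 47% of their change in bond order.

Path 1 goes back to C5-N9 and O4-C7, again with a ring of five reacting atoms. C5-N9 has covered 45% of the way to its product bond order at the transition state of path 1, and O4-C7 has covered 38% of the way to its product bond order. On average the two forming bonds stand at 42% of their change in bond order.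

Now the barriers. What follows is electronic energy at ωB97M-V/def2-TZVP on geometries from B3LYP-D3(BJ)/def2-SVP in the gas phase wherever nothing else is named, with each barrier counted from the separated molecules. In the calculation, in rising order of the barrier in electronic energy above the separated molecules at ωB97M-V/def2-TZVP//B3LYP-D3(BJ)/def2-SVP in the gas phase: path 1, 11.9 kcal/mol; path 2, 19.0 kcal/mol; path 4, 26.1 kcal/mol; path 3, 29.9 kcal/mol. The four paths span a range of 18.0 kcal/mol between the lowest and the highest value of the barrier in electronic energy above the separated molecules at ωB97M-V/def2-TZVP//B3LYP-D3(BJ)/def2-SVP in the gas phase in the series.

Take the pair that makes C5-N9 and O4-C7. Here the barrier in electronic energy above the separated molecules at ωB97M-V/def2-TZVP//B3LYP-D3(BJ)/def2-SVP in the gas phase of path 1 lies 7.1 kcal/mol below that of path 2. Path 1 is favoured over path 2, of the paths computed. Now set path 1 beside the pair that makes C5-C7 and O4-N9. Here the barrier in electronic energy above the separated molecules at ωB97M-V/def2-TZVP//B3LYP-D3(BJ)/def2-SVP in the gas phase of path 4 lies 14.2 kcal/mol above that of path 1, and the barrier in electronic energy above the separated molecules at ωB97M-V/def2-TZVP//B3LYP-D3(BJ)/def2-SVP in the gas phase of path 1 lies 18.0 kcal/mol below that of path 3.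

In what do the four transition states differ? Where does each one stand on its path? The transition state is central in all four paths.

How evenly do the two new bonds move on each path? In rising order of the synchronicity at the transition state: path 3, 0.77, and path 4, 0.80, about the same; path 2, 0.90, and path 1, 0.92, about the same.

Which new bond has come further on the two paths that join C5 to C7? C5-C7 is further along than O4-N9 at the transition state of path 3, and at the transition state of path 4, O4-N9 is less advanced than C5-C7.

The second open question concerns the two sides of each reaction. For these, the calculation finds that in rising order of the reaction energy in electronic energy between the separate, relaxed molecules of the two sides at ωB97M-V/def2-TZVP//B3LYP-D3(BJ)/def2-SVP in the gas phase: path 1, -25.7 kcal/mol; path 2, -24.6 kcal/mol; path 4, 0.0 kcal/mol; path 3, 3.8 kcal/mol.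

Does the reaction energy go along with the barrier here?

Among the four paths, the reaction energy between the separate, relaxed molecules of the two sides rises with the barrier in electronic energy above the separated molecules at ωB97M-V/def2-TZVP//B3LYP-D3(BJ)/def2-SVP in the gas phase.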